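The reactant `FC(F)(F)O/[CH:4]=[CH:2]/COC/[CH:3]=[CH:1]/[CH:9]=[CH2:7]` is an open chain that carries both reacting units. The four carbons C3, C1, C9 and C7 form a butadiene unit whose end C7 is a free methylene group. The double bond C4-C2 bears a trifluoromethoxy group on C4. A chain of a methylene group, an ether oxygen and a second methylene group joins C2 to C3. In the product `FC(F)(F)O[C@H:4]1[CH2:7][CH:9]=[CH:1][C@H:3]2COC[C@@H:2]21` two new bonds are drawn. C7-C4 forms, and C3-C2 forms. C9-C1 rises to a double bond. C7-C9 drops to a single bond, C1-C3 drops to a single bond, and C4-C2 drops to a single bond. The product therefore holds a six-membered carbocycle fused to a five-membered ring that contains the ether oxygen. The shape of the transition state studied is trans.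

The forecaster reasoned that the oxygen on C4 would polarise the double bond and make C2 its nucleophilic end. It reasoned further that the short chain should keep C2 and C3 near each other, while C7 and C4 would have to swing toward each other. From both arguments the forecaster concluded that C3-C2 would change before C7-C4, and that the path would run in one stage with no intermediate. The forecaster thought that an unsubstituted butadiene unit and a weakly polarised partner would give little electronic help, and it expected the short chain and the trans fusion to add to the cost of the climb. The forecaster judged that the transition state would be central, since it pictured both new bonds as partial there.

Two conventions are needed for the walk along the path: the charges are IAO charges and the bond orders are of Wiberg's kind, in the IAO basis, and energies are given in electronic energy at B3LYP-D3(BJ)/def2-SVP in the gas phase, unless something else is named, and a barrier is counted from the minimum at the reactant end of the path. The place to look is the pair of gaps between the carbons that are to be joined. 24% into the stretch of the path in which the bonds change, the electronic energy at B3LYP-D3(BJ)/def2-SVP in the gas phase stands at 18.8 kcal/mol above the minimum at the reactant end of the path; C7-C4 is 2.57 Å long (bond order 0.12), C3-C2 is 2.38 Å long (0.14). Where does the top of the profile lie? In the calculation the transition state comes at 46% of the stretch of the path in which the bonds change. On its position, the blind forecast that the transition state would be central does not hold: judged by how far the bond changes have come, the transition state is early. The height of this saddle point is a barrier in electronic energy above the minimum at the reactant end of the path at B3LYP-D3(BJ)/def2-SVP in the gas phase that comes to 23.4 kcal/mol, and a single-point energy on the same geometries yields a barrier in electronic energy above the minimum at the reactant end of the path at ωB97M-V/def2-TZVP//B3LYP-D3(BJ)/def2-SVP in the gas phase that comes to 28.8 kcal/mol. The blind forecast of 26.0 kcal/mol for the barrier in electronic energy above the minimum at the reactant end of the path at B3LYP-D3(BJ)/def2-SVP in the gas phase was 2.6 kcal/mol too high.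

Next comes the question of how the two new bonds share the stretch. According to the computed bond orders C3-C2 reaches half of its change at 54% of the stretch of the path in which the bonds change, and C7-C4 reaches half of its change at 56% of that stretch. Turning to the sequence: the blind forecast that C3-C2 would change before C7-C4 along the path stays open: the calculation does not settle it. As for the number of stages, the forecast that the path would run in one stage holds: the path has a single stage. What remains is the product end of the stretch, where the two contacts are again the thing to inspect. 98% into the stretch of the path in which the bonds change, the electronic energy at B3LYP-D3(BJ)/def2-SVP in the gas phase stands at 19.3 kcal/mol below the minimum at the reactant end of the path; C7-C4 is 1.70 Å long (bond order 0.93), C3-C2 is 1.64 Å long (0.91).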